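How high is the barrier on each of the four paths by which `Cl/[CH:5]=[CH:6]/[CH:4]=[CH2:1]` and `CC(=O)OC[CH:3]=[O:9]` combine, and what goes along with it?

In the diene the chlorine stands on the terminal carbon C5, next to C6, and the other terminus, C1, is a bare methylene end. In the aldehyde the carbonyl carbon C3 carries a hydrogen and the acetoxymethyl group, and O9 is the carbonyl oxygen. Two bonds form on every path, and the ends of the diene take up C3 and O9. The ortho paths join C5-C3 and C1-O9, as in `Cl/[CH:5]=[CH:6]/[CH:4]=[CH2:1].CC(=O)OC[CH:3]=[O:9]>>CC(=O)OC[C@H:3]1[C@H:5](Cl)[CH:6]=[CH:4][CH2:1][O:9]1`. The meta paths join C1-C3 and C5-O9, as in `Cl/[CH:5]=[CH:6]/[CH:4]=[CH2:1].CC(=O)OC[CH:3]=[O:9]>>CC(=O)OC[C@H:3]1[CH2:1][CH:4]=[CH:6][C@@H:5](Cl)[O:9]1`. In the drawn products C3-O9, C1-C4 and C5-C6 drop to single bonds and a new double bond stands between C4 and C6. Each pairing comes as an exo and an endo path. The four products are `CC(=O)OC[C@@H]1OCC=C[C@H]1Cl`, `CC(=O)OC[C@H]1CC=C[C@@H](Cl)O1`, `CC(=O)OC[C@@H]1OCC=C[C@@H]1Cl` and `CC(=O)OC[C@H]1CC=C[C@H](Cl)O1`, which belong in that order to exo ortho, endo meta, endo ortho and exo meta. Each holds a six-membered ring with one oxygen in it.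

From the structures one would expect regiochemistry to matter first. The forecaster reasoned that the chlorine would push electron density to the remote end of the diene, which would make C1 the nucleophilic terminus for the electrophilic carbon C3. It reasoned that a meta path would also place the new carbon-carbon bond at the unsubstituted carbon and give C5 both chlorine and oxygen, an arrangement that should be stabilised already in the transition state. The forecaster expected that both ortho barriers would lie clearly above both meta barriers. Between the meta paths the compact endo approach should be slightly favoured. Between the ortho paths the endo approach should press the acetoxymethyl group on C3 against the chlorine on C5, so exo ortho should come below endo ortho. The forecaster expected that endo meta would have the lowest barrier of the four, with exo meta next and endo ortho the highest.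

The level is ωB97M-V/def2-TZVP//B3LYP-D3(BJ)/def2-SVP in the gas phase, the energies are given in electronic energy and a barrier is counted from the separated molecules, unless something else is named. The blind forecast that the barriers would rise in the order the endo meta path, the exo meta path, the exo ortho path and the endo ortho path does not hold: in rising order of the barrier in electronic energy above the separated molecules at ωB97M-V/def2-TZVP//B3LYP-D3(BJ)/def2-SVP in the gas phase: the endo meta path, 22.2 kcal/mol; the endo ortho path, 23.8 kcal/mol, and the exo meta path, 24.8 kcal/mol, about the same; the exo ortho path, 26.0 kcal/mol. The four barriers span a range of 3.8 kcal/mol between the lowest and the highest value of the barrier in electronic energy above the separated molecules at ωB97M-V/def2-TZVP//B3LYP-D3(BJ)/def2-SVP in the gas phase in the series.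

The two endo paths differ in their regiochemistry. The endo meta path is favoured over the endo ortho path, of the paths computed, and the barrier in electronic energy above the separated molecules at ωB97M-V/def2-TZVP//B3LYP-D3(BJ)/def2-SVP in the gas phase of the endo meta path lies 1.6 kcal/mol below that of the endo ortho path.

Next come the transition states themselves. Charges are IAO charges and bond orders are Wiberg bond orders in the IAO basis, at B3LYP-D3(BJ)/def2-SVP. How far have the two forming bonds come? For the ortho pair, on average the two forming bonds stand at 41% of their change in bond order at the transition state of the exo ortho path, and on average the two forming bonds stand at 43% of their change in bond order at the transition state of the endo ortho path. For the meta pair, on average the two forming bonds stand at 40% of their change in bond order at the transition state of the endo meta path, and on average the two forming bonds stand at 39% of their change in bond order at the transition state of the exo meta path. In terms of position on the path, the transition state of the exo ortho path is central, and the transition state of the endo ortho path is central. Among the meta paths, the transition state of the endo meta path is early, and the transition state of the exo meta path is early.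

And the balance between the two forming bonds? In rising order of the synchronicity at the transition state: the endo meta path, 0.71; the exo meta path, 0.77; the endo ortho path, 0.92; the exo ortho path, 0.98. At the transition state of the exo ortho path, C5-C3 and C1-O9 are about equally far along. At the transition state of the endo meta path, C1-C3 is further along than C5-O9, and at the transition state of the exo meta path, C1-C3 is further along than C5-O9.

The carbonyl oxygen comes next. It bears -0.42 e on O9 at the transition state of the exo ortho path and -0.44 e on O9 at the transition state of the endo ortho path. It bears -0.47 e on O9 at the transition state of the endo meta path and -0.46 e on O9 at the transition state of the exo meta path. Does the charge on O9 go along with the barrier?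

Among the four paths, in every pair that differs in both, the lower barrier in electronic energy above the separated molecules at ωB97M-V/def2-TZVP//B3LYP-D3(BJ)/def2-SVP in the gas phase goes with the more negative charge on O9 at the transition state; in two further pairs the barrier differs though that charge does not.

Now the reaction energies of the four paths. In rising order of the reaction energy in electronic energy between the separate, relaxed molecules of the two sides at ωB97M-V/def2-TZVP//B3LYP-D3(BJ)/def2-SVP in the gas phase: the exo meta path, -33.9 kcal/mol; the endo meta path, -31.4 kcal/mol; the endo ortho path, -28.7 kcal/mol, and the exo ortho path, -28.5 kcal/mol, about the same. Does the reaction energy go along with the barrier?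

Among the four paths, in three of the four pairs that differ in both, the lower barrier in electronic energy above the separated molecules at ωB97M-V/def2-TZVP//B3LYP-D3(BJ)/def2-SVP in the gas phase goes with the lower reaction energy between the separate, relaxed molecules of the two sides, in the other one with the higher; in one further pair the barrier differs though the reaction energy does not.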